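I start with the ring. Six atoms take part at the transition state, on either path. The partners are `NCO` and `[H]/[N:6]=[N:4]\[H]`. The diazene end of the ring is the same both times: N4 and N6. What differs is the stretch of the other partner that closes the ring.

Path 2, written out: `[NH2:2][CH2:1][OH:7].[H]/[N:6]=[N:4]\[H]>>[NH:2]=[CH2:1].[NH2:6][NH:4][OH:7]`. The ring runs H2, N2, C1, O7, N4, N6. H2-N6 forms and O7-N4 forms. N2-H2 breaks and C1-O7 breaks. C1-N2 rises to a double bond. N4-N6 drops to a single bond. The hydroxyl group moves over whole, and the products are `C=N` and `NNO`.

Path 1, written out: `O[CH2:1][NH2:2].[H]/[N:6]=[N:4]\[H]>>[H]/[N:2]=[CH:1]\O.[NH2:6][NH2:4]`. Now the ring runs H1, C1, N2, H2, N6, N4. H1-N4 forms and H2-N6 forms. C1-H1 breaks and N2-H2 breaks. C1-N2 rises to a double bond again, and N4-N6 drops to a single bond again. The hydroxyl group stays on carbon. Two hydrogens move, and the products are `[H]/N=C\O` and `NN`.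

That is the fork. What travels to N4, the oxygen O7 or the hydrogen H1? How far has each bond come at each saddle point? How high is each barrier?

I take path 2 to its transition state. The optimised structure has lengths of 1.22 Å for H2-N6 and 2.01 Å for O7-N4 and 1.38 Å for N2-H2 and 2.04 Å for C1-O7 at the transition state of path 2. To speak of progress I need a convention: charges are IAO charges and bond orders are Wiberg bond orders in the IAO basis, at B3LYP-D3(BJ)/def2-SVP. How do the two sides of the hydrogen transfer compare? N2-H2 and H2-N6 are about equally far along at the transition state of path 2. And the new bond to oxygen? Here at the transition state of path 2, H2-N6 is further along than O7-N4, and C1-O7 is further along than O7-N4 at the transition state of path 2. Where does the charge sit on the travelling oxygen and on the carbon it leaves? I find a charge of -0.65 e on O7 at the transition state of path 2, with a charge of 0.01 e on C1.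

Now path 1. Its saddle point shows lengths of 1.18 Å for H1-N4 and 1.50 Å for H2-N6 and 1.47 Å for C1-H1 and 1.13 Å for N2-H2 at the transition state of path 1. Two hydrogens are in flight. Which of them has come further? On the forming side, H1-N4 is further along than H2-N6 at the transition state of path 1. On the breaking side, C1-H1 is further along than N2-H2 at the transition state of path 1. The hydrogen that leaves carbon carries a charge of 0.18 e on H1 at the transition state of path 1, and the carbon has a charge of 0.11 e on C1.

Where along each path does the saddle point lie? In the calculation, the transition state is central in both paths.

Now I need energies. The convention once: what follows is electronic energy at ωB97M-V/def2-TZVP on geometries from B3LYP-D3(BJ)/def2-SVP in the gas phase wherever nothing else is named, with each barrier counted from the complex of the two partners. What do the two ends of each path say? The reaction energy in electronic energy between the minima at the two ends of the path at ωB97M-V/def2-TZVP//B3LYP-D3(BJ)/def2-SVP in the gas phase on path 2, 21.6 kcal/mol, is higher than that on path 1, -18.4 kcal/mol.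

Then the barriers from the common zero. The calculation finds that from path 1 to path 2 the barrier in electronic energy above the complex of the two partners at ωB97M-V/def2-TZVP//B3LYP-D3(BJ)/def2-SVP in the gas phase goes up by 15.4 kcal/mol, from 47.3 kcal/mol to 62.7 kcal/mol. The verdict: path 1 is favoured over path 2, of the paths computed.

One check remains, at the level of the geometries themselves. There path 2 has a barrier on path 2 of 53.4 kcal/mol in electronic energy above the complex of the two partners at B3LYP-D3(BJ)/def2-SVP in the gas phase. Path 1 has a barrier on path 1 of 36.5 kcal/mol in electronic energy above the complex of the two partners at B3LYP-D3(BJ)/def2-SVP in the gas phase.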